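In `COC[CH2:1][C:9][O:5]C>>COC/[CH:1]=[CH:9]/[O:5]C`, H1-C9 forms. In the same step, H1-C1 breaks. As drawn, from left to right, this step is a 1,2-shift of hydrogen in a singlet carbene.

In the reactant, `C[O:5][C:9][CH2:1]COC`, the carbene centre is C9, which bears no hydrogen and carries a methoxy group through O5. Its neighbour C1 is a methylene carbon that holds H1, a second hydrogen and a methoxymethyl group. The product, `C[O:5]/[CH:9]=[CH:1]/COC`, is an open-chain enol ether and an isomer of the reactant. On the product side C9 bears the former H1, and C1 has one hydrogen. The C1-C9 bond, drawn single in the reactant, rises to a double bond, the carbon-carbon double bond of the enol ether. As drawn, the methoxy group on C9 and the methoxymethyl group on C1 lie on opposite sides of that double bond.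

Both reaction energies are taken between the reactant and the product, each at its lowest located minimum, the reactant side's energy being taken off the product side's; everything here is at B3LYP-D3(BJ)/def2-SVP in the gas phase, the geometries and harmonic frequencies too; in this class one molecule becomes another. This step's reaction energy: -49.6 kcal/mol in electronic energy, -48.6 kcal/mol with zero-point energy; the correction is +1.0 kcal/mol. With the count of molecules unchanged no vibration is won from free motion or lost to it; each vibration holds zero-point energy even at absolute zero, and the correction comes from how stiff the vibrations are on either side. Leaving the class aside and counting all 14,077 computed steps in which one molecule becomes another, none larger than 26 non-hydrogen atoms, the corrections have their median at 0.0 kcal/mol; -0.9 kcal/mol to +1.8 kcal/mol holds four in five; so a step of no known class is estimated by its electronic reaction energy unchanged, with 1.8 kcal/mol as the margin. For the 117 steps counted in this class alone the correction has a median of +1.6 kcal/mol and spans +0.8 kcal/mol to +2.0 kcal/mol in four cases of five; the step told here stands inside that range. Knowing the class sharpens the estimate: add 1.6 kcal/mol to the electronic reaction energy of a further step to reach the one with zero-point energy, margin 0.8 kcal/mol, as far as that range reaches from the median; neither margin says how accurate a reaction energy is at this level: each measures the spread of the correction. On this step the coarser rule adds nothing: -49.6 kcal/mol against -48.6 kcal/mol computed, 1.0 kcal/mol apart, inside the coarser rule's margin of 1.8 kcal/mol. The class's rule, worked likewise: -49.6 kcal/mol plus 1.6 kcal/mol gives -48.0 kcal/mol, 0.6 kcal/mol from the computed -48.6 kcal/mol, inside the class's margin of 0.8 kcal/mol; the nearer estimate is the class's.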